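I start with what the forecaster had in front of it. It had the structures and the bonds that change. It had the level, the medium and the question. It had no number from the calculation. I read the drawing the same way.

The step as drawn is `C[CH:8](C)[C:9](C)(C)[S@@:2](C)=[O:1]>>C[C:8](C)=[C:9](C)C.C[S:2][OH:1]`.

The step drawn here, read from left to right, is a sulfoxide syn elimination.

I walk the atoms. S2 carries a methyl group and O1, and it is bonded to C9. C9 carries two methyl groups and is bonded to C8. C8 carries two methyl groups and H8. H8-O1 forms. H8-C8 breaks. C9-S2 breaks. C8-C9 rises to a double bond, and S2-O1 drops to a single bond. That leaves a tetrasubstituted alkene and a second product in which S2 keeps O1 and O1 carries the former H8.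

Now the forecaster's reasoning. The forecaster pictured O1 reaching back for H8 on C8 as C9-S2 let go. It reasoned that a carbon-sulfur bond at a tertiary centre would be long and weak. It expected C9 to gain stabilization from positive character building on it. It thought that the tetrasubstituted double bond would lower the energy of the transition state. It concluded that both effects would pull the barrier down.

The geometry comes next. The forecaster expected C9-S2 to be stretched beyond its resting length and still unbroken at the transition state. It reasoned that the tertiary carbon would tolerate charge. H8 should sit between C8 and O1 with H8-O1 still extended. The forecaster reasoned that oxygen would be the stronger attractor. It argued that a compact cyclic arrangement would let neither bond change run far ahead of the other. It expected the transition state near the middle of the path.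

Now the calculation. I go to the top of the path. The optimised structure has a single imaginary frequency of 792i cm-1. I ask what moves in that mode. Of the stretching of the three forming and breaking bonds in the imaginary mode, H8-O1 makes up 54%. Of the stretching of the three forming and breaking bonds in the imaginary mode, C9-S2 makes up 1%. The path runs in one stage.

I take the carbon-sulfur bond next. The computed geometry has C9-S2 measuring 1.91 Å at the reactant end of the path and C9-S2 measuring 2.52 Å at the transition state. The forecast of 2.35 Å for C9-S2 came out 0.17 Å too short.

H8 is the next atom to place. I find H8-C8 measuring 1.29 Å and H8-O1 measuring 1.32 Å. The forecast of 1.35 Å for H8-O1 came out 0.03 Å too long, which counts as a hit.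

Now the energy. Energies are given in electronic energy at ωB97M-V/def2-TZVP//B3LYP-D3(BJ)/def2-SVP in the gas phase, unless something else is named, and a barrier is counted from the minimum at the reactant end of the path. For the whole step I get a reaction energy of 6.1 kcal/mol in electronic energy between the minima at the two ends of the path at ωB97M-V/def2-TZVP//B3LYP-D3(BJ)/def2-SVP in the gas phase. How high is the climb? The calculation gives a barrier in electronic energy above the minimum at the reactant end of the path at ωB97M-V/def2-TZVP//B3LYP-D3(BJ)/def2-SVP in the gas phase that comes to 32.7 kcal/mol. The blind forecast of 24.0 kcal/mol for the barrier in electronic energy above the minimum at the reactant end of the path at ωB97M-V/def2-TZVP//B3LYP-D3(BJ)/def2-SVP in the gas phase came out 8.7 kcal/mol too low.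

One question remains: how far has each bond come? The bond orders are of Wiberg's kind, in the IAO basis and the charges are IAO charges, at B3LYP-D3(BJ)/def2-SVP. The structure at the top carries a bond order of 0.37 for H8-O1 at the transition state, a bond order of 0.50 for H8-C8 and a bond order of 0.34 for C9-S2. Beside them stands a bond order of 1.28 for C8-C9. At the transition state, H8-C8 and H8-O1 are about equally far along. Along the path H8-C8 and H8-O1 change together. C9-S2 stands at 57% of its change in bond order at the transition state. The three forming and breaking bonds have made 49% of their change in bond order on average. The blind forecast that the transition state would be central holds: the transition state is central.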